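Which bonds change, in what sequence, and how high is the barrier when two molecules of `COC(C)=C=O` combine?

The reaction as drawn is `CO[C:1](C)=[C:8]=O.COC(C)=[C:2]=[O:6]>>CO/C(C)=[C:2]1/[C@@:1](C)(OC)[C:8](=O)[O:6]1`. Both partners are the same molecule, and the labels tell them apart. In the first partner, C1 bears a methoxy group and a methyl group and is double-bonded to C8, which carries a terminal oxygen. In the second partner, C2 is the central carbon of the cumulated unit: it is double-bonded to O6 on one side and, on the other, to a carbon bearing its own methoxy and methyl groups. The pair that reacts in the first partner is thus the carbon-carbon double bond, C1 and C8. The pair that reacts in the second is the carbon-oxygen double bond, C2 and O6.

As drawn, from left to right, this step is a [2+2] cycloaddition of two ketenes to a 4-alkylidene beta-lactone (the diketene type).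

Two bonds form, C1-C2 and C8-O6, and each joins one atom of the first pair to one atom of the second. They close a ring of C1, C2, O6 and C8. C1-C8 drops to a single bond, and C2-O6 drops to a single bond. In the drawn product C1 is a quaternary centre, with its methyl group, its methoxy group, C2 and C8 as neighbours. C8 keeps its terminal oxygen as a carbonyl group, and the carbon with the second pair of methoxy and methyl groups stays double-bonded to C2, outside the ring.

What should happen, judging from these structures alone? The forecaster reasoned that C1 carried the nucleophilic character of its ketene, enriched by the methoxy and methyl groups on it. The forecaster judged C2 to be the electrophilic site, with the incoming negative charge spreading onto O6. C1 should therefore reach C2 in the first and decisive event, and C8 should close onto O6 only as that charge swung over. The forecaster pictured a path with a single transition state and two recognisable stages, and it pictured the carbon-oxygen bond forming in the later stage. With one bond partly made and the other pair largely undistorted, the saddle point would sit at a central position. The forecaster expected the methoxy group on C1 and the oxygen O6 to lower the barrier, and it expected the methyl and methoxy groups on the new quaternary centre to raise it.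

Now to the calculation. Energies are given in electronic energy at B3LYP-D3(BJ)/def2-SVP in the gas phase, unless something else is named, and a barrier is counted from the complex of the two partners. The bond orders are of Wiberg's kind, in the IAO basis.

How high is the saddle point? The calculation gives a barrier of 17.0 kcal/mol in electronic energy above the complex of the two partners at B3LYP-D3(BJ)/def2-SVP in the gas phase. Beside it stands a barrier of 17.3 kcal/mol in electronic energy above the complex of the two partners at ωB97M-V/def2-TZVP//B3LYP-D3(BJ)/def2-SVP in the gas phase. The blind forecast of 22.0 kcal/mol for the barrier in electronic energy above the complex of the two partners at B3LYP-D3(BJ)/def2-SVP in the gas phase came out 5.0 kcal/mol too high.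

Where does the transition state lie? The transition state lies at 30% of the stretch of the path in which the bonds change. The blind forecast that the transition state would be central does not hold: judged by how far the bond changes have come, the transition state is early. C1-C2 is further along than C8-O6 at the transition state.

Past the saddle point, attention goes to the distances between the atoms of the coming ring. 49% into the stretch of the path in which the bonds change, the electronic energy at B3LYP-D3(BJ)/def2-SVP in the gas phase stands at 7.8 kcal/mol above the complex of the two partners; C1-C2 is 1.77 Å long (bond order 0.67), C8-O6 is 2.16 Å long (0.31).

Do the two new bonds change together or one after the other? C1-C2 is half changed at 38% of the stretch of the path in which the bonds change, and C8-O6 is half changed at 64% of that stretch. As for the sequence, the blind forecast that C1-C2 would change before C8-O6 along the path holds: along the path C1-C2 changes before C8-O6. The forecast that the path would run in two stages does not hold: along the path the bonds change in one stage.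

The remaining question is how the same two bonds stand toward the close of the stretch. 97% into the stretch of the path in which the bonds change, the electronic energy at B3LYP-D3(BJ)/def2-SVP in the gas phase stands at 31.2 kcal/mol below the complex of the two partners; C1-C2 is 1.54 Å long (bond order 0.92), C8-O6 is 1.41 Å long (0.94).

At 97% of that stretch the path is not yet at its end: the energy there lies 12.5 kcal/mol above the minimum at the product end of the path. Over the whole path the calculation finds a reaction energy of -43.7 kcal/mol in electronic energy between the minima at the two ends of the path at B3LYP-D3(BJ)/def2-SVP in the gas phase.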